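Before trusting any picture of this rearrangement, it pays to list what the drawing itself settles. The reactant is `c1cc(/[CH:3]=[CH:8]/[CH2:6][O:2][CH:4]=[CH2:5])ccn1`, the product `c1cc([C@H:3]([CH2:5][CH:4]=[O:2])[CH:8]=[CH2:6])ccn1`. A pyridine ring sits on C3, joined through the carbon opposite its nitrogen. C3 is doubly bonded to C8, and C8 carries the methylene carbon C6. C6 is bound to the ether oxygen O2, and O2 in turn holds a vinyl group made of C4 and the terminal methylene C5. So six atoms stand in a chain: C3, C8, C6, O2, C4, C5.

Comparing the two drawings fixes the bookkeeping. C5-C3 forms. O2-C6 breaks. C4-O2 rises to a double bond, which gives the aldehyde of the product, and C6-C8 rises to a double bond, which gives the new terminal vinyl group. C5-C4 drops to a single bond, and so does C8-C3. C3 ends as a stereocentre that bears the pyridine ring, the vinyl group and the chain to the aldehyde. At the transition state the reacting atoms form a ring of six atoms, in a boat shape.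

The drawings say nothing on what a sceptic wants to know. Is there a stop on the way? Where on the path does the transition state lie? Do the carbon-carbon bond and the carbon-oxygen bond change together or one after the other? How high is the barrier, and does the number depend on the method that supplies it?

Two conventions have to be fixed before any number is worth reading. On the energies: energies are given in electronic energy at B3LYP-D3(BJ)/def2-SVP in the gas phase, unless something else is named, and a barrier is counted from the minimum at the reactant end of the path. On the bonds: by bond order is meant the Wiberg bond order in the IAO basis, by charge the IAO charge.

As to a stop on the way, the path runs in one stage.

Now the walk begins at the reactant end. What needs to be known there is the distance between the two carbon ends and the state of the ether bond. In the calculation, at 2% of the stretch of the path in which the bonds change the electronic energy at B3LYP-D3(BJ)/def2-SVP in the gas phase is 16.1 kcal/mol above the minimum at the reactant end of the path, with C5-C3 at 2.75 Å (bond order 0.03), O2-C6 at 1.50 Å (0.86).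

The next thing to locate is the top. By the computed path, the transition state comes at 42% of the stretch of the path in which the bonds change. A position on the path is one measure; the bond changes themselves are another, and judged by how far the bond changes have come, the transition state is central.

What does the top cost? The path's own summit stands as a 30.9 kcal/mol barrier in electronic energy above the minimum at the reactant end of the path at B3LYP-D3(BJ)/def2-SVP in the gas phase. A single method is thin ground for an energy, and a second one, applied to the same geometries, returns a 37.5 kcal/mol barrier in electronic energy above the minimum at the reactant end of the path at ωB97M-V/def2-TZVP//B3LYP-D3(BJ)/def2-SVP in the gas phase.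

Beyond the summit the points to check are the same two distances, now near the product end: how close have C5 and C3 come, and what remains between O2 and C6? The optimised path shows that at 99% of the stretch of the path in which the bonds change the electronic energy at B3LYP-D3(BJ)/def2-SVP in the gas phase is 5.3 kcal/mol above the minimum at the reactant end of the path, with C5-C3 at 1.70 Å (bond order 0.88), O2-C6 at 2.54 Å (0.02).

That leaves the question of sequence, which endpoints alone do not decide. Each bond has a place where its change is halfway done. For the ether bond, O2-C6 reaches half of its change at 33% of the stretch of the path in which the bonds change. For the carbon-carbon bond, C5-C3 reaches half of its change at 60% of that stretch. On the sequence as a whole, along the path C5-C3 lags behind O2-C6.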